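Two molecules meet here, `N[C:8](O)=[O:4]` and `C[C:9](C)=[NH:2]`. In the first, C8 carries an amino group and a hydroxyl group and is doubly bonded to O4. In the second, C9 carries two methyl groups and is doubly bonded to N2, which bears one hydrogen. The product `C[C:9]1(C)[O:4][C:8](N)(O)[NH:2]1` is a ring of four atoms: N2, C8, O4 and C9.

Which bonds must change can be read from the drawings. N2-C8 forms and C9-O4 forms. C8-O4 drops to a single bond, and C9-N2 drops to a single bond. The four reacting atoms make up the ring of the transition state.

What would one expect from the structures alone? The forecaster reasoned that joining two double bonds into a square should be electronically unfavourable, and it reasoned that one new bond would therefore develop well before the other. The forecaster judged N2, with its lone pair, to be the nucleophile and C8 the electrophile. To the forecaster, C9 between its two methyl groups was a poor electrophile and O4 a weak nucleophile. It therefore expected N2-C8 to change before C9-O4, and it expected a single transition state on a path with two recognizable stages.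

The forecaster also thought that trading two pi bonds for the two sigma bonds of a small ring should cost energy. From that it expected a late transition state. The forecaster held that the two groups on C8 would blunt its reactivity, and it expected the unactivated imine to add to the height of the barrier.

Two conventions come before the numbers. For the energies, unless something else is named, an energy here is an electronic energy at B3LYP-D3(BJ)/def2-SVP in the gas phase, and a barrier is counted from the complex of the two partners. For the bonds, charges are IAO charges and bond orders are Wiberg bond orders in the IAO basis.

How high is the top of the path? The calculation gives a barrier of 56.1 kcal/mol in electronic energy above the complex of the two partners at B3LYP-D3(BJ)/def2-SVP in the gas phase. On the same geometry it gives a barrier of 55.1 kcal/mol in electronic energy above the complex of the two partners at ωB97M-V/def2-TZVP//B3LYP-D3(BJ)/def2-SVP in the gas phase. Against that, the blind forecast of 38.0 kcal/mol for the barrier in electronic energy above the complex of the two partners at B3LYP-D3(BJ)/def2-SVP in the gas phase came out 18.1 kcal/mol too low.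

What do the two new bonds look like at the top? There the thing to look at is the pair of contacts across the ring: 47% into the stretch of the path in which the bonds change, the electronic energy at B3LYP-D3(BJ)/def2-SVP in the gas phase stands at 56.1 kcal/mol above the complex of the two partners; N2-C8 is 1.94 Å long (bond order 0.40), C9-O4 is 1.82 Å long (0.42).

Where on the path does that place the saddle point? According to the calculation, the transition state lies at 47% of the stretch of the path in which the bonds change. On its position, the blind forecast that the transition state would be late does not hold: judged by how far the bond changes have come, the transition state is central.

Is one of the two new bonds further along there? The calculation finds that at the transition state, C9-O4 and N2-C8 are about equally far along. On the sequence, the blind forecast that N2-C8 would change before C9-O4 along the path stays open: the calculation does not settle it.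

How many stages does the path have? On its shape, the forecast that the path would run in two stages does not hold: the path runs in one stage.

What remains is the product end, and the thing to look at there is again the pair of contacts across the ring: 97% into the stretch of the path in which the bonds change, the electronic energy at B3LYP-D3(BJ)/def2-SVP in the gas phase stands at 30.9 kcal/mol above the complex of the two partners; N2-C8 is 1.56 Å long (bond order 0.87), C9-O4 is 1.49 Å long (0.87).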